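In `CCC(=O)[N-:9][N+:7](C)=[CH2:5].C1CC1[C:4]#[CH:2]>>CCC(=O)[N:9]1[N:7](C)[CH2:5][CH:2]=[C:4]1C1CC1`, a propanoyl group sits on N9 with its carbonyl carbon directly attached, a methyl group sits on N7, and a cyclopropyl group sits on C4, while C5 is a methylene end and C2 is the terminal alkyne carbon, carrying one hydrogen. The step drawn here, read from left to right, is a 1,3-dipolar cycloaddition of an azomethine imine to an alkyne. In `CCC(=O)[N-:9][N+:7](C)=[CH2:5]`, the three-atom unit runs C5, N7, N9, with a formal positive charge on N7, a formal negative charge on N9, and C5-N7 drawn as a double bond. In `C1CC1[C:4]#[CH:2]`, C2-C4 is drawn as a triple bond. The product side is one neutral molecule, `CCC(=O)[N:9]1[N:7](C)[CH2:5][CH:2]=[C:4]1C1CC1`. Its new ring has five members, three carbons and two nitrogens. Two bonds form, one at each end of the three-atom unit: C5-C2 joins the methylene end to the terminal alkyne carbon, and N9-C4 joins the nitrogen bearing the propanoyl group to the alkyne carbon bearing the cyclopropyl group. No bond is gone entirely as drawn. C5-N7 drops to a single bond, and C2-C4 drops to a double bond. The formal charges on N7 and N9 are absent from the product. For both reaction energies the reactant side's energy is taken off the product side's: a difference between the separate, relaxed molecules of the two sides; the level is B3LYP-D3(BJ)/def2-SVP in the gas phase, for geometries and harmonic frequencies too; in this class two molecules become one; 298.15 K, every species an ideal gas at 1 atm. In electronic energy the reaction energy is -64.0 kcal/mol, in free energy -45.7 kcal/mol: this step's correction comes to +18.3 kcal/mol. The entropy term alone comes to +15.0 kcal/mol: the product is one molecule where two moved and turned freely, and that motion is now vibration; the remaining +3.3 kcal/mol of the correction comes from zero-point energy and thermal enthalpy. Taking every class together, over 22,021 computed steps in which two molecules become one, none larger than 28 non-hydrogen atoms, the corrections centre on a median of +18.1 kcal/mol, with four in five between +16.1 kcal/mol and +19.7 kcal/mol; without a class to go by, the estimate is the electronic reaction energy plus 18.1 kcal/mol, give or take 2.0 kcal/mol. That margin comes from the classes counted, most of them cycloadditions, and does not hold for every class: many steps that join two molecules add only about 15 kcal/mol. Among 137 counted steps of this class the median correction is +18.1 kcal/mol; +16.6 kcal/mol to +19.4 kcal/mol holds four in five; this step lies inside that range. On a further step of the class the estimate of the reaction energy in free energy is its electronic reaction energy plus 18.1 kcal/mol, give or take 1.5 kcal/mol (how far that range reaches from its median); it is the correction's spread that the margin measures: how accurate the reaction energy is at this level is another matter. For this step the count of molecules alone leads to -45.9 kcal/mol, the calculation to -45.7 kcal/mol: a gap of 0.2 kcal/mol, inside the count's margin of 2.0 kcal/mol. By the class's rule the estimate is -64.0 kcal/mol plus 18.1 kcal/mol, or -45.9 kcal/mol: a gap of 0.2 kcal/mol to the computed -45.7 kcal/mol, inside that rule's margin of 1.5 kcal/mol; on this step neither rule is the closer.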